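The forecaster thought this would be a reluctant pair of molecules. The step as drawn on the page is `CO[c:3]1[cH:9][cH:2]o[cH:6]1.C/[N:4]=[CH:8]/C1CC1>>CO[C:3]1=[CH:9][C@H:2]2O[C@@H:6]1[C@H:8](C1CC1)[N:4]2C`. As drawn, from left to right, this step is a hetero-Diels-Alder reaction of a diene with a heterodienophile. Partner A is `CO[c:3]1[cH:9][cH:2]o[cH:6]1`, which bears C2, C3, C6 and C9, and partner B is `C/[N:4]=[CH:8]/C1CC1`, which bears N4 and C8.

A chemist starts by reading the drawing atom by atom. Partner A is a five-membered ring with one oxygen in it, and that oxygen is bonded to C2 and to C6. The carbon C3 carries the methoxy group and is bonded to C6 on one side and to C9 on the other. C9 is bonded in turn to C2, so the four ring carbons run C6, C3, C9, C2 as a chain whose two ends are tied together by the ring oxygen. Partner B is a small molecule: N4 carries a methyl group, C8 carries a cyclopropyl group and a hydrogen, and the two atoms are joined by a double bond. Two new bonds form in this step, C6-C8 and C2-N4. The drawn product is a bridged bicycle with C2 and C6 as its bridgeheads. One bridge is the ring oxygen, one is C3 and C9, and one is N4 and C8. The C8-N4 double bond drops to a single bond, and C3-C9 rises to a double bond. The methoxy group stays on C3.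

The forecaster reasoned that the ring would have to give up its special stabilisation to react. It thought the imine would be a weak partner with nothing on it to activate it. The forecaster expected both points to weigh on the barrier; it expected the methoxy group to ease that burden somewhat. The forecaster reasoned that the methoxy oxygen would push electron density through C3 onto C6. It expected C6 to be the most nucleophilic end of the diene. It judged that C8 would be the electrophilic end of the imine. The forecaster inferred that C6-C8 would be a fairly advanced partial bond at the transition state, while C2-N4 would stay long and loosely engaged. It reasoned that the path from a stabilised ring to a bridged bicycle would pull the transition state toward the middle. The forecaster concluded that the transition state would be central, and it guessed a figure for the barrier and for each distance.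

Now the calculation. The saddle point between the two sides has a single imaginary frequency of 552i cm-1. In that motion, C6-C8 makes up 64% of the stretching of the two forming bonds in the imaginary mode, and C2-N4 makes up 36% of the stretching of the two forming bonds in the imaginary mode.

Any chemist drawing this product looks at the two new contacts next. The optimised saddle point has a C6-C8 distance of 1.99 Å at the transition state, against a C6-C8 distance of 1.57 Å at the product end of the path. The blind forecast of 2.05 Å for C6-C8 at the transition state is 0.06 Å longer than the calculated value and counts as a hit. At the other end of the molecule, the structure has a C2-N4 distance of 2.08 Å, against a C2-N4 distance of 1.49 Å at the product end of the path. The blind forecast of 2.55 Å for C2-N4 at the transition state is 0.47 Å longer than the calculated value.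

Distances are one measure of a bond, and electron counts are another. Charges are IAO charges and bond orders are Wiberg bond orders in the IAO basis, at B3LYP-D3(BJ)/def2-SVP. The two new contacts come out with a C6-C8 bond order of 0.50 at the transition state and a C2-N4 bond order of 0.41. The old double bond of partner B has a C8-N4 bond order of 1.39. Around the ring of partner A the calculation has a C3-C9 bond order of 1.46, a C6-C3 bond order of 1.20 and a C9-C2 bond order of 1.28.

How far along is the step at this point? C6-C8 stands at 53% of its change in bond order, and C2-N4 stands at 42% of its change in bond order. The two forming bonds have made 48% of their change in bond order on average. The blind forecast that the transition state would be central holds: the transition state is central. Along the path the bonds change in one stage.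

Two checks on the electrons come next. Looking at the frontier orbitals of the separate molecules, the gap from the HOMO of partner B to the LUMO of partner A at B3LYP-D3(BJ)/def2-SVP, 6.9 eV, is larger than the gap from the HOMO of partner A to the LUMO of partner B at B3LYP-D3(BJ)/def2-SVP, 5.8 eV. Between the two molecules at the saddle point, partner A has given up 0.16 e of charge at the transition state, and partner B has taken up 0.16 e of charge at the transition state.

The energy comes last. Unless something else is named, an energy here is an enthalpy at ωB97M-V/def2-TZVP on geometries from B3LYP-D3(BJ)/def2-SVP in the gas phase and a barrier is counted from the separated molecules. Over the whole step, the calculation arrives at a reaction energy that comes to -4.3 kcal/mol in enthalpy between the separate, relaxed molecules of the two sides at ωB97M-V/def2-TZVP//B3LYP-D3(BJ)/def2-SVP in the gas phase. Two solvents are worth a glance for anyone choosing a medium. Going from the gas phase to the SMD (solvation model based on density) continuum model of acetonitrile at B3LYP-D3(BJ)/def2-SVP, in electronic energy, moves the barrier, counted from the separated molecules, by 0.7 kcal/mol: the two values count as about the same. For the other solvent, going from the gas phase to the SMD (solvation model based on density) continuum model of toluene at B3LYP-D3(BJ)/def2-SVP, in electronic energy, moves the barrier, counted from the separated molecules, by 0.7 kcal/mol: the two values count as about the same. Now the barrier itself. One set of structures, the saddle point and the minima on both sides as optimised at B3LYP-D3(BJ)/def2-SVP, gives a barrier in enthalpy above the separated molecules in the gas phase of 24.4 kcal/mol at B3LYP-D3(BJ)/def2-SVP, 33.4 kcal/mol at B3LYP/6-31G(d), 28.9 kcal/mol at B3LYP-D3(BJ)/def2-TZVP, 27.2 kcal/mol at ωB97X-D/6-311+G(d,p) and 26.7 kcal/mol at ωB97M-V/def2-TZVP. The blind forecast of 27.0 kcal/mol for the barrier in enthalpy above the separated molecules at ωB97M-V/def2-TZVP//B3LYP-D3(BJ)/def2-SVP in the gas phase lies 0.3 kcal/mol over the calculated value and counts as a hit.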